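`C[CH2:14]OC(N)(N)[CH:11]=[O:5]>>C[CH:14]1OC(N)(N)[CH:11]1[OH:5]` is the first reaction, and `C1O[C@@:1]1([C:2]#[N:12])[CH2:7][CH3:6]>>[CH2:6]=[CH2:7].C1O[C:1]1=[C:2]=[NH:12]` is the second reaction. Do two barriers keep their order and their distance from each other on the way from electronic energy to free energy?

Before any energy is worth asking for, what has to be known is what the molecules are. Begin with the first reaction. Its starting molecule, `C[CH2:14]OC(N)(N)[CH:11]=[O:5]`, is an open chain. At its centre stands a carbon that bears two amino groups, an aldehyde group and an ethoxy group. C11 is the aldehyde carbon and O5 is its oxygen. C14 is the methylene carbon of the ethoxy group, joined to the ether oxygen on one side and to a methyl group on the other, and H14 is one of its hydrogens. Which bonds have to change to reach `C[CH:14]1OC(N)(N)[CH:11]1[OH:5]`? C14-H14 breaks and O5-H14 forms: the hydrogen passes from carbon to the aldehyde oxygen. C14-C11 forms, and C11-O5 drops to a single bond. What is there at the end that was not there at the start? A hydroxyl group stands where the aldehyde oxygen was, and there is a ring. That ring has four members, three carbons and the ether oxygen. The methyl group and the two amino groups keep the bonds they had. At the transition state the reacting atoms C14, H14, O5 and C11 form a ring of four atoms.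

Now the second reaction, and the same questions. Its starting molecule is `C1O[C@@:1]1([C:2]#[N:12])[CH2:7][CH3:6]`. It has a ring from the start, three-membered, made of two carbons and one oxygen. C1 is a ring carbon and bears two groups outside the ring. One is a cyano group, C2 and N12. The other is an ethyl group, with C7 next to C1 and C6 at the end, H6 being one of the hydrogens on C6. Which bonds change here? C6-H6 breaks and N12-H6 forms: the hydrogen goes from the methyl carbon to the cyano nitrogen. C7-C1 breaks, and the ethyl carbons leave the rest of the molecule. C6-C7 rises to a double bond, and C1-C2 rises to a double bond. The triple bond of the cyano group is drawn as a double bond at the end. What is left? Two molecules: ethene, `[CH2:6]=[CH2:7]`, and `C1O[C:1]1=[C:2]=[NH:12]`, in which the small ring is kept, C1, C2 and N12 are linked by two double bonds in a row, and H6 sits on the nitrogen. At the transition state the reacting atoms N12, H6, C6, C7, C1 and C2 form a ring of six atoms.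

Where are the two alike, read off the drawings alone? Each starts from one molecule. In each a hydrogen leaves a carbon and ends on the far atom of a multiple bond, an oxygen in one case and a nitrogen in the other. Where are they unlike? In one a carbon-carbon bond forms and a ring is made; in the other a carbon-carbon bond breaks and the ring that was there stays. The groups on the two skeletons differ throughout. On the count of molecules and on the hydrogen, the second reaction turns one molecule into two, the first reaction one into one; in both a hydrogen is among the atoms whose bonds form or break.

What has to be fixed before a barrier can be quoted? The method, and the point from which the climb is counted. The level is ωB97M-V/def2-TZVP on geometries from B3LYP-D3(BJ)/def2-SVP in the gas phase throughout; each barrier is counted from the minimum at the reactant end of the path. And where do the terms on top of the electronic energy come from? Zero-point and thermal terms come from the frequencies at B3LYP-D3(BJ)/def2-SVP, at 298.15 K. Now the barriers, each told in five kinds of energy. For the first reaction, in kcal/mol: 81.7 in electronic energy, 78.4 with zero-point energy, 77.8 as an enthalpy, 79.4 as a free energy (harmonic, 1 atm), 79.2 as a free energy (low modes after Grimme, 1 M). The barrier of the second reaction, kind by kind, in kcal/mol: 81.7 (electronic energy), 77.5 (with zero-point energy), 77.4 (enthalpy), 77.7 (free energy, harmonic, 1 atm), 77.6 (free energy, low modes after Grimme, 1 M).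

What does zero-point energy do in each case? In the calculation, zero-point energy shifts the second reaction's barrier by -4.2 kcal/mol and the first reaction's by -3.3 kcal/mol; 0.9 kcal/mol lies between the two steps, and the lower one is the second reaction's. And the passage from enthalpy to free energy? Here going from enthalpy to free energy (harmonic, 1 atm) moves the first reaction's barrier by +1.6 kcal/mol and the second reaction's by +0.3 kcal/mol: the first reaction's step is the higher by 1.3 kcal/mol. Is either zero-point step unusual among reactions of its own sort? For comparison, among the 5,363 computed reactions in which one molecule stays one the zero-point step has a median of -2.2 kcal/mol and its first and last tenth at -3.9 kcal/mol and -0.9 kcal/mol: the first reaction's, -3.3 kcal/mol, lies between these two tenths. -4.2 kcal/mol is the second reaction's zero-point step; the 1,588 computed reactions in which one molecule ends as more have a median of -4.2 kcal/mol, with the first tenth at -6.1 kcal/mol and the last at -2.3 kcal/mol: it lies between the two tenths. Does the change of standard state have to be reckoned with? A move of the standard state from 1 atm to 1 M changes neither free-energy barrier: one species goes in and one saddle point comes out in each reaction. That leaves the opening question. Computed from end to end, the two barriers, within 1.0 kcal/mol of each other in electronic energy, lie 1.6 kcal/mol apart in free energy (low modes after Grimme, 1 M), the first reaction's the higher. And what of the zero-point steps across many pairs? Counted over them, the zero-point step is the lower for the reaction whose molecule ends as more, as in 73 of 100 pairs of this kind.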